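Look at the two molecules as they are drawn. The diene is `CO[C:9](=[CH2:8])/[CH:6]=[CH:7]/C`: C9 carries a methoxy group, C8 is a bare methylene end, C6 bears one hydrogen, and C7 carries a methyl group. The partner is ethene, `[CH2:2]=[CH2:3]`, with nothing but hydrogens on C2 and C3. The product is `CO[C:9]1=[CH:6][C@@H:7](C)[CH2:3][CH2:2][CH2:8]1`, a six-membered ring. What has to happen on the way there? C8-C2 forms and C7-C3 forms. C8-C9 drops to a single bond, C6-C7 drops to a single bond, C2-C3 drops to a single bond. C9-C6 rises to a double bond. At the transition state the reacting atoms form a ring of six atoms.

Now you ask the question that sounds simple: how high is the barrier? And right behind it comes another: the barrier in which kind of energy? One saddle point can be quoted in several ways, all correct, and you must say which way you mean. Here is our convention: what follows is electronic energy at ωB97M-V/def2-TZVP on geometries from B3LYP-D3(BJ)/def2-SVP in the gas phase wherever nothing else is named, with each barrier counted from the separated molecules.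

In that convention the calculation finds a barrier in electronic energy above the separated molecules at ωB97M-V/def2-TZVP//B3LYP-D3(BJ)/def2-SVP in the gas phase that comes to 25.3 kcal/mol. That is the bare starting value. What does the zero-point energy do to it? The frequencies tell you that going from electronic energy to electronic energy with zero-point energy at B3LYP-D3(BJ)/def2-SVP in the gas phase raises the barrier, counted from the separated molecules, by 2.0 kcal/mol. You then have a barrier in electronic energy with zero-point energy above the separated molecules at ωB97M-V/def2-TZVP//B3LYP-D3(BJ)/def2-SVP in the gas phase that comes to 27.3 kcal/mol.

The computed result for the next stop on our walk is a barrier in enthalpy above the separated molecules at ωB97M-V/def2-TZVP//B3LYP-D3(BJ)/def2-SVP in the gas phase that comes to 26.2 kcal/mol. The enthalpy of activation is the difference in heat content between the transition state and the reactants, made up of the electronic energy, the zero-point energy and the thermal terms at the chosen temperature. For this step, going from electronic energy to enthalpy at B3LYP-D3(BJ)/def2-SVP in the gas phase moves the barrier, counted from the separated molecules, by 0.8 kcal/mol, which counts as about the same.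

What about free energy? Here going from electronic energy to free energy (harmonic, 1 atm) at B3LYP-D3(BJ)/def2-SVP in the gas phase raises the barrier, counted from the separated molecules, by 13.4 kcal/mol. This step then has a barrier in free energy (harmonic, 1 atm) above the separated molecules at ωB97M-V/def2-TZVP//B3LYP-D3(BJ)/def2-SVP in the gas phase that comes to 38.7 kcal/mol.

Does the standard state matter? Change it, and you read a barrier in free energy (harmonic, 1 M) above the separated molecules at ωB97M-V/def2-TZVP//B3LYP-D3(BJ)/def2-SVP in the gas phase that comes to 36.8 kcal/mol.

One choice is left on our walk: how the low modes are treated. With the other treatment, and the same changed standard state, the step has a barrier in free energy (low modes after Grimme, 1 M) above the separated molecules at ωB97M-V/def2-TZVP//B3LYP-D3(BJ)/def2-SVP in the gas phase that comes to 37.0 kcal/mol. Back at the standard state you began with, the optimised saddle point stands at a barrier in free energy (low modes after Grimme, 1 atm) above the separated molecules at ωB97M-V/def2-TZVP//B3LYP-D3(BJ)/def2-SVP in the gas phase that comes to 38.9 kcal/mol.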